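Exam task: follow the step `CCC/[CH:7]=[N+:8]1\CCC(=O)[N-:2]1.[CH2:1]=[O:6]>>CCC[C@@H:7]1[N:8]2CCC(=O)[N:2]2[O:6][CH2:1]1` from its reactant end to its product end and state how high its barrier is.

Answer. Two bonds have to be made, C7-C1 and N2-O6. No bond has to be broken outright: C7-N8 drops to a single bond, and C1-O6 drops to a single bond. In the left-hand partner, C7 carries the propyl chain and stands double-bonded to N8, which bears the formal positive charge. N8 is bonded to N2, which bears the formal negative charge and is joined to the ring carbonyl carbon. C1 and O6 are the carbon and the oxygen of the right-hand partner, joined by a double bond. The left-hand partner holds a five-membered ring with its two nitrogen atoms side by side. The product holds two five-membered rings that share a nitrogen-nitrogen bond. C7 ends up bonded to C1, and N2 to O6.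

The step drawn here, read from left to right, is a 1,3-dipolar cycloaddition of an azomethine imine to a carbonyl group. This way round is one of two ways in which these two partners could add; calculation alone does not settle which way such partners take in an experiment.

What is left open concerns the path itself: where its highest point lies, how high that is, and in what order the new bonds grow. In this answer, the level is B3LYP-D3(BJ)/def2-SVP in the gas phase, the energies are given in electronic energy and a barrier is counted from the complex of the two partners, unless something else is named. Here, by bond order is meant the Wiberg bond order in the IAO basis.

Take the pairs C7 with C1 and N2 with O6 along the path: the point at 26% of the stretch of the path in which the bonds change has an electronic energy at B3LYP-D3(BJ)/def2-SVP in the gas phase of 11.3 kcal/mol above the complex of the two partners, with 2.39 Å for C7-C1 (bond order 0.13), 2.53 Å for N2-O6 (0.06).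

Where does the transition state lie? The transition state lies at 64% of the stretch of the path in which the bonds change. How high is the barrier there? The calculation gives a barrier of 21.0 kcal/mol at B3LYP-D3(BJ)/def2-SVP in the gas phase, in electronic energy, above the complex of the two partners. Beside it stands a barrier of 23.3 kcal/mol at ωB97M-V/def2-TZVP//B3LYP-D3(BJ)/def2-SVP in the gas phase, in electronic energy, above the complex of the two partners. How far have the two forming bonds come at that point? The two forming bonds have made 52% of their change in bond order at the transition state, on average: by that measure (under 40% early, over 60% late) it is central; where it lies on the way, in per cent of the stretch, is another measure.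

Do C7-C1 and N2-O6 change together or one after the other? Along the path C7-C1 changes before N2-O6. How far along the stretch does each of the two reach the middle of its change? C7-C1 has made half of its change by 54% of the stretch of the path in which the bonds change, and N2-O6 has made half of its change by 75% of that stretch. Along the path the bonds change in one stage.

Look again at C7-C1 and N2-O6: the point at 75% of the stretch of the path in which the bonds change has an electronic energy at B3LYP-D3(BJ)/def2-SVP in the gas phase of 20.5 kcal/mol above the complex of the two partners, with 1.66 Å for C7-C1 (bond order 0.80), 2.03 Å for N2-O6 (0.41). From the point at 75% of that stretch the energy has 3.0 kcal/mol yet to fall to the minimum at the product end of the path. Computed for the step is a reaction energy of 17.5 kcal/mol at B3LYP-D3(BJ)/def2-SVP in the gas phase, in electronic energy, between the minima at the two ends of the path.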